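`CO[B:2](OC)[C@@H:7]1[CH:1]=[CH:4][CH:3]=[C:6]1C1OCCO1>>CO[B:2](OC)[C:6]1(C2OCCO2)[CH:7]=[CH:1][CH:4]=[CH:3]1`

`CO[B:2](OC)[C@H:7]1[CH:1]=[CH:4][CH:3]=[C:6]1c1ccncc1>>CO[B:2](OC)[C:6]1(c2ccncc2)[CH:7]=[CH:1][CH:4]=[CH:3]1`

As drawn, from left to right, either reaction is a [1,5]-sigmatropic shift of a boryl group around a cyclopentadiene ring.

Both reactants are built on the same frame: a five-membered all-carbon ring with two double bonds and one saturated carbon, which carries a dimethoxyboryl group, a boron atom with two methoxy groups. That saturated carbon is C7, which also bears a hydrogen and stands between C1 and C6. The ring double bonds are C4-C1 and C6-C3. In the 1,3-dioxolan-2-yl member and the 4-pyridyl member alike, the B2-C7 bond breaks and the B2-C6 bond forms, which passes boron to the neighbouring ring carbon. C4-C1 drops to a single bond, and C6-C3 drops to a single bond. C7-C1 rises to a double bond, and C3-C4 rises to a double bond. The one group that is changed stands on C6, the atom that gains a bond, directly next to C7, the atom that loses one. The 1,3-dioxolan-2-yl member carries there a saturated five-membered ring with two oxygen atoms, attached through the carbon between them. The 4-pyridyl member carries a six-membered ring with one nitrogen atom, attached through the carbon opposite that nitrogen. Each product is again a cyclopentadiene, whose saturated ring carbon is now C6, bearing both boron and the changed group, while the hydrogen stays on C7.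

All barriers here come from one level, B3LYP-D3(BJ)/def2-SVP, in the gas phase; two barriers that lie 1.0 kcal/mol or less apart count as too close to call; both kinds of energy are computed on one set of geometries, optimised at B3LYP-D3(BJ)/def2-SVP, with the harmonic frequencies from there; the zero of both barriers is the reactant at its lowest located minimum; a free energy here means 298.15 K and an ideal gas at 1 atm for every molecule.

For the 1,3-dioxolan-2-yl member the barrier in electronic energy is 23.2 kcal/mol, for the 4-pyridyl member it is 21.9 kcal/mol; the gap is 1.3 kcal/mol, and the lower barrier is the 4-pyridyl member's.

In free energy the calculation gives 22.3 kcal/mol for the 1,3-dioxolan-2-yl member and 21.5 kcal/mol for the 4-pyridyl member, a gap of 0.8 kcal/mol: too close to call.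

With the change of the kind of energy the 1,3-dioxolan-2-yl member's barrier moves by -0.9 kcal/mol and the 4-pyridyl member's by -0.4 kcal/mol; the 4-pyridyl member's barrier less the 1,3-dioxolan-2-yl member's makes a gap of -1.3 kcal/mol before the change and of -0.8 kcal/mol after, a move of 0.5 kcal/mol.

Taking the counted pairs of the class together, 71 pairs of 53 reactions, barriers move by 0.6 kcal/mol in the median, gaps by 0.3 kcal/mol, each taken without its sign; in eight of ten pairs the gap moves by 0.7 kcal/mol at most; where the gap is called in electronic energy, in 45 pairs, the order holds in free energy in 36, turns in none and is too close to call in 9; this pair is one of those counted.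

As for a further pair of this class, the gap in free energy is estimated as the gap in electronic energy, plus or minus 0.7 kcal/mol in eight cases of ten; against a gap's 0.3 kcal/mol, a barrier's own median move is 0.6 kcal/mol: twice as much or more; these numbers are on the change of the kind of energy alone, not on how true the harmonic treatment is.

Worked on this pair: a move of 0.5 kcal/mol, within the allowance of 0.7 kcal/mol; the 4-pyridyl member has the lower barrier in electronic energy; in free energy the two are too close to call.

How often such an estimate holds was counted on some computed cases of the class; for further cases it may hold less often.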